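Let us begin with the bonds in `N#CC[C:4](CCCC/[CH:7]=[CH:2]/[CH:8]=[CH2:3])=[CH2:9]>>N#CC[C@:4]12CCCC[C@H:7]1[CH:2]=[CH:8][CH2:3][CH2:9]2`. Two new bonds have to be made, C3-C9 and C7-C4. As drawn, no bond breaks outright; what we give up are three double bonds. C3-C8 drops to a single bond, C2-C7 drops to a single bond, and C9-C4 drops to a single bond, while C8-C2 rises to a double bond. The four carbons C7, C2, C8 and C3 make up the conjugated chain. C4 and C9 carry the third double bond, and four methylene groups tie C4 to C7. The cyano group stands one methylene away from C4. In the product as drawn, two six-membered rings share a bond.

As drawn, from left to right, this step is an intramolecular Diels-Alder reaction.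

We locate the saddle point and the minima on both sides at B3LYP-D3(BJ)/def2-SVP, and at the saddle point the two rings meet in a cis ring fusion. Every other level on our board is a single point on those structures. How high is the saddle point over the reactant? How much energy separates the two ends of the step? And how far do those numbers differ from one level to the next?

Barriers are counted from the reactant at its lowest located minimum; unless something else is named they are given in electronic energy, in the gas phase, at B3LYP-D3(BJ)/def2-SVP. We start at the level that found the structures, where the calculation gives a barrier of 28.6 kcal/mol in electronic energy above the reactant at its lowest located minimum at B3LYP-D3(BJ)/def2-SVP in the gas phase. For the two ends of the step we write down a -40.1 kcal/mol reaction energy in electronic energy between the separate, relaxed molecules of the two sides at B3LYP-D3(BJ)/def2-SVP in the gas phase.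

Now we leave the structures alone and change only the way we evaluate their energies. The next name on the board is PBE0-D3(BJ)/def2-TZVP. Here the step has a barrier of 28.4 kcal/mol in electronic energy above the reactant at its lowest located minimum at PBE0-D3(BJ)/def2-TZVP//B3LYP-D3(BJ)/def2-SVP in the gas phase. Its two ends are now separated by a -45.6 kcal/mol reaction energy in electronic energy between the separate, relaxed molecules of the two sides at PBE0-D3(BJ)/def2-TZVP//B3LYP-D3(BJ)/def2-SVP in the gas phase. How far is this barrier from the one we started with? In electronic energy in the gas phase, the change from B3LYP-D3(BJ)/def2-SVP to PBE0-D3(BJ)/def2-TZVP//B3LYP-D3(BJ)/def2-SVP moves the barrier, counted from the reactant at its lowest located minimum, by 0.1 kcal/mol, which counts as about the same.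

One name remains on the board, again on the same structures. The single points give a barrier of 33.5 kcal/mol in electronic energy above the reactant at its lowest located minimum at ωB97M-V/def2-TZVP//B3LYP-D3(BJ)/def2-SVP in the gas phase. For the two ends of the step we now have a -43.4 kcal/mol reaction energy in electronic energy between the separate, relaxed molecules of the two sides at ωB97M-V/def2-TZVP//B3LYP-D3(BJ)/def2-SVP in the gas phase. And how far is this barrier from our starting number? In electronic energy in the gas phase, the change from B3LYP-D3(BJ)/def2-SVP to ωB97M-V/def2-TZVP//B3LYP-D3(BJ)/def2-SVP raises the barrier, counted from the reactant at its lowest located minimum, by 4.9 kcal/mol.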